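Both reactants share one skeleton, and it can be read from the drawn structures. In `[H]/[N:3]=[C:9](\O)[CH:5](O)[C:4]#N` the imine nitrogen N3 is doubly bonded to C9, C9 is singly bonded to C5, and C5 carries a hydroxyl group, a hydrogen and the cyano carbon C4. In the product `N#[C:4][NH:3]/[C:9](O)=[CH:5]/O` the cyano group sits on N3. Between the two pictures N3-C4 forms and C5-C4 breaks, C5-C9 rises to a double bond and C9-N3 drops to a single bond. The reacting atoms N3, C9, C5 and C4 make up a ring of four atoms at the saddle point. The one change in the pair is the group on C9: a hydroxy group in the one member, a 1-methylhydrazinyl group, bound through its methylated nitrogen, in `[H]/[N:3]=[C:9](\N(C)N)[CH:5](O)[C:4]#N`. C9 itself neither takes up nor gives up a neighbour. It stands next to N3 and next to C5, and both of its ring bonds change order.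

The forecaster pictured a cyano group bridged between C5 and N3 and bearing negative charge, with the matching positive charge expected on N3, C9 and C5. It reasoned that whatever group on C9 feeds electron density into that unit should bring the barrier down. The nitrogen of the 1-methylhydrazinyl group was thought to donate strongly, whereas oxygen was expected to keep its lone pairs closer. The forecaster argued that donation should also weaken C5-C4 in the reactant. Size near the reacting centre was expected to take something off the difference but not to overturn it.

For the energies, barriers are counted from the reactant as the data set optimised it on its own; unless something else is named they are given in electronic energy, in the gas phase, at B3LYP-D3/TZVP. The energies are the RGD1 data set's own, at B3LYP-D3/TZVP; the set assigned each saddle point to its reaction with a trained classifier and reports no path followed from any of them at a DFT level; bond orders and charges are ours, at B3LYP-D3(BJ)/def2-SVP on the data set's geometries. On the two barriers: the blind forecast that the 1-methylhydrazinyl member would have the lower barrier holds: the barrier in electronic energy at B3LYP-D3/TZVP in the gas phase (above the reactant as the data set optimised it on its own) for the hydroxy member, 68.5 kcal/mol, is higher than that for the 1-methylhydrazinyl member, 60.4 kcal/mol. The calculation gives the difference directly: the barrier in electronic energy at B3LYP-D3/TZVP in the gas phase (above the reactant as the data set optimised it on its own) of the hydroxy member lies 8.1 kcal/mol above that of the 1-methylhydrazinyl member. On the size of the gap: the blind forecast of 4.0 kcal/mol for the gap by which the 1-methylhydrazinyl member would lie below the other, both barriers taken in electronic energy at B3LYP-D3/TZVP in the gas phase (above the reactant as the data set optimised it on its own), came out 4.1 kcal/mol too small.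

Next come the two saddle points, for which the charges are IAO charges and the bond orders are of Wiberg's kind, in the IAO basis, at B3LYP-D3(BJ)/def2-SVP on the data set's geometries. The breaking and the forming bond both involve C4, and on these the two members are about the same in the share of its change in bond order that N3-C4 has made, the share of its change in bond order that C5-C4 has made, the charge on C4 and the charge on C5, all at the transition state. For the hydroxy member alone, at the transition state of the hydroxy member, C5-C4 is less advanced than N3-C4. The atom that receives the cyano group is a neighbour of C9, and there the charge on N3 at the transition state of the 1-methylhydrazinyl member, -0.30 e, is more negative than that at the transition state of the hydroxy member, -0.26 e. As to the position of the saddle point between the two sides, the transition state is late in both members. On the energy of the step as a whole, the reaction energy in electronic energy at B3LYP-D3/TZVP in the gas phase (between the molecules of the two sides, each as the data set optimised it on its own) for the 1-methylhydrazinyl member, 17.1 kcal/mol, is higher than that for the hydroxy member, 14.3 kcal/mol.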